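The bonds that have to be made and broken are read from the reaction as drawn, `Br[C:1]#[N+:6][O-:8].C[C:3](C)=[N:9]CC#N>>C[C:3]1(C)[O:8][N:6]=[C:1](Br)[N:9]1CC#N`. The step drawn here, read from left to right, is a 1,3-dipolar cycloaddition of a nitrile oxide to an imine. Two bonds form, C1-N9 and O8-C3, and no atom leaves either molecule. Of the drawn multiple bonds, N9-C3 drops to a single bond and C1-N6 drops from a triple to a double bond. In the nitrile oxide, C1 carries the bromine atom and is triple-bonded to N6; N6 bears the positive formal charge and its neighbour O8 the negative one. In the imine, C3 carries two methyl groups and is double-bonded to N9, and N9 carries a methylene group whose other substituent is the cyano group. The new bonds join the carbon end of the nitrile oxide to the imine nitrogen and its oxygen end to the imine carbon. The product, `C[C:3]1(C)[O:8][N:6]=[C:1](Br)[N:9]1CC#N`, is a neutral ring of five atoms, running C3, O8, N6, C1, N9, with no formal charge on any atom. In it, N9 has three single bonds, and C3 bears two methyl groups beside O8 and N9. Barriers are told in electronic energy, at B3LYP-D3(BJ)/def2-SVP; the geometries are those optimised in the gas phase, and a solvent model enters by single-point energies on them; every barrier is taken from the separated molecules. The barrier of this step is 3.8 kcal/mol in the gas phase, 4.7 kcal/mol in a conductor-like polarizable continuum model of toluene; that makes a shift of +0.9 kcal/mol. Among the steps counted for the class, 73 in all, this change of medium moves the barrier by +1.1 kcal/mol in the median; +0.4 kcal/mol to +1.7 kcal/mol covers eight of ten steps; this step is one of the counted; it lies within that span. Where a further step of this class comes in, the barrier in the gas phase plus 1.1 kcal/mol serves as the estimate of the one in the conductor-like model of toluene, the margin being 0.7 kcal/mol, the farthest that the span runs from its median; such a margin leaves the continuum model's own error aside; at 0.7 kcal/mol the margin is over half of the median's 1.1 kcal/mol: the rule says which way the barrier shifts rather than how far. For the step at hand, 3.8 kcal/mol plus 1.1 kcal/mol gives 4.9 kcal/mol; the calculation in the conductor-like model of toluene gives 4.7 kcal/mol; the two lie 0.2 kcal/mol apart, inside the margin; without the 1.1 kcal/mol of the rule the gap is 0.9 kcal/mol.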